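`C[C:2]#[N+:5][CH2-:6].CS[C:1]#[CH:9]>>CS[C:1]1=[CH:9][C:2](C)=[N:5][CH2:6]1`

`C[C:2]#[N+:5][CH2-:6].c1csc([C:1]#[CH:9])c1>>C[C:2]1=[N:5][CH2:6][C:1](c2cccs2)=[CH:9]1`

One class holds both reactions shown: taken from left to right as drawn, either one is a 1,3-dipolar cycloaddition of a nitrile ylide to an alkyne.

Both reactions share one left-hand partner, the nitrile ylide, in which C2 has a triple bond to N5, N5 bears the positive formal charge and the attached methylene carbon C6 bears the negative one. In the methylthio member and in the 2-thienyl member alike, the other molecule on the left is a terminal alkyne with the triple bond C1-C9, and C9 carries a hydrogen. Each right-hand side is one molecule with a five-membered ring and no formal charges. That ring runs from C1 through C9, C2, N5 and C6 back to C1. Two bonds are new on the right: C2-C9 forms and C6-C1 forms. No pair of atoms bonded on the left is parted on the right. C1-C9 is a double bond on the right, and the ylide's carbon-nitrogen triple bond is a double bond in the ring. The one group that is changed stands on C1. In the methylthio member, C1 is bonded to a sulfur atom carrying a methyl group; in the 2-thienyl member, to the thiophene ring carbon next to the ring sulfur. On each side the group sits directly on C1, an atom whose bonds change: on the left an alkyne carbon, on the right the ring carbon bonded to C6.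

One definition serves both members: right-hand side less left-hand side, taken between the separate, relaxed molecules of the two sides; in the solvent model no structure is relaxed again: reactants and products stand as optimised in the gas phase; the reaction energies compared are electronic ones, from the single level B3LYP-D3(BJ)/def2-SVP; which member has the lower, that is the more negative, reaction energy is said only for differences above 1.0 kcal/mol.

In the gas phase the reaction energy of the methylthio member is -97.4 kcal/mol and that of the 2-thienyl member -95.8 kcal/mol, so that the methylthio member lies 1.6 kcal/mol lower.

Taken in a conductor-like polarizable continuum model of acetonitrile, the reaction energy is -96.9 kcal/mol in the methylthio member's case and -95.4 kcal/mol in the 2-thienyl member's, so that the methylthio member lies 1.5 kcal/mol lower.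

The difference, the 2-thienyl member's reaction energy less the methylthio member's, is what a formal exchange would cost or give: the 2-thienyl member's reaction forwards together with the methylthio member's backwards.

Between the gas phase and the conductor-like model of acetonitrile the shifts in reaction energy are +0.5 kcal/mol for the methylthio member, +0.4 kcal/mol for the 2-thienyl member; the difference reads +1.6 kcal/mol in the gas phase and +1.5 kcal/mol in the conductor-like model of acetonitrile and so changes by 0.1 kcal/mol.

The count for this class covers 330 pairs built from 305 reactions: signs aside, the median is 1.0 kcal/mol for a reaction energy's shift and 0.3 kcal/mol for a difference's change, and 0.6 kcal/mol bounds the change in eight pairs out of ten; 193 pairs can be ranked in the gas phase, and in the conductor-like model of acetonitrile the ranking is unchanged in 177, reversed in none and lost, as too close, in 16; this pair was itself counted for the class.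

In the case of one more pair from this class, the difference in the conductor-like model of acetonitrile can be put equal to the one in the gas phase, a rule that is off by 0.6 kcal/mol or less eight times out of ten; the lower member stays the lower in 177 of 193 pairs that can be ranked; single reaction energies are shifted at least twice as much, 1.0 kcal/mol against 0.3 kcal/mol in the median; the counts compare one setting with the other and give no verdict on the continuum model.

Carried over unchanged, this pair's difference would be off by 0.1 kcal/mol, within the 0.6 kcal/mol allowed; in the gas phase as in the conductor-like model of acetonitrile, the lower reaction energy belongs to the methylthio member.

How often such an estimate holds was counted on some computed cases of the class; for further cases it may hold less often.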